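`CC(C)/[CH:8]=[S+:6]/[O-:3].COC(OC)[C:2]#[CH:9]`

Two bonds have to be made here, C8-C9 and O3-C2, and C8-S6 drops to a single bond and C9-C2 drops to a double bond; nothing is broken outright. On the bench chemist's page, with the atoms labelled, the job is `CC(C)/[CH:8]=[S+:6]/[O-:3].COC(OC)[C:2]#[CH:9]>>COC(OC)[C:2]1=[CH:9][C@H:8](C(C)C)[S:6][O:3]1`.

Start with the first molecule, `CC(C)/[CH:8]=[S+:6]/[O-:3]`. Its working part is a chain of three atoms, C8, S6 and O3, with a formal plus charge on S6 and a formal minus charge on O3. C8 carries one hydrogen and an isopropyl group, and the drawing puts that isopropyl group trans to O3.

The second molecule is `[CH:9]#[C:2]C(OC)OC`. Its triple bond runs between C2 and C9. C9 is the open end of the chain and carries one hydrogen. C2 carries an acetal carbon, which in turn holds one hydrogen and two methoxy groups. Neither methoxy group is touched by any of the bond changes as drawn.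

The product is `COC(OC)[C:2]1=[CH:9][C@H:8](C(C)C)[S:6][O:3]1`, and it has one new ring of five atoms. Going round it, the atoms are C2, C9, C8, S6 and O3, and the ring then comes back to C2. The formal charges are gone from the drawing, and S6 and O3 remain joined as neighbours in the ring. The ring keeps one double bond, between C2 and C9.

Now for where each group ends up. The isopropyl group stays on C8, which keeps its hydrogen and is drawn as a stereocentre in the product. The acetal carbon with its two methoxy groups stays on C2, which now also holds O3. C9 keeps its hydrogen and sits in the ring between C2 and C8.

This reaction's class has a card, which rests on 44 reactions of our own computing; each is, as drawn, a 1,3-dipolar cycloaddition of a sulfine (a thiocarbonyl oxide) to an alkyne, and has a path that joins its two ends; all of them are computed here along the path that bonds the substituted carbon of the alkyne to the oxygen end of the dipole, and vary in the group trans to the oxygen on the thiocarbonyl S-oxide's hydrogen-bearing carbon and in the group on the triple bond; the card was counted without this reaction, of which the same holds. Energies are electronic energies at ωB97M-V/def2-TZVP//B3LYP-D3(BJ)/def2-SVP in the gas phase; a barrier counts from the separated molecules. The card's median barrier, 17.9 kcal/mol, serves as the estimate for this reaction; eight of ten of the card's barriers lie between 15.9 kcal/mol and 20.4 kcal/mol. With each member left out in turn, the median of the others misses its barrier by 1.3 kcal/mol on the mean and comes within two kcal/mol for 75% of them. This reaction's calculated barrier is 20.3 kcal/mol. That lies at the upper edge of the span of the card's middle eight tenths. The estimate came out 2.4 kcal/mol too low, a miss larger than the card's mean error of 1.3 kcal/mol. At the saddle point, for C8-C9 the card's middle eight tenths run from 2.06 Å to 2.24 Å; the median of all, 2.10 Å, is the estimate; the calculated length, 2.19 Å, lies 0.09 Å from it; for O3-C2 the card's middle eight tenths run from 2.13 Å to 2.42 Å; the median of all, 2.36 Å, is the estimate; the calculated length, 2.23 Å, lies 0.13 Å from it. Of the two forming bonds, estimate and calculation have the same one as the longer: O3-C2. The saddle point is early, judged by how far the bond changes have come.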